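`COc1ccccc1[CH2:7][CH2:8][S@@:1](C)=[O:4]>>COc1ccccc1[CH:7]=[CH2:8].C[S:1][OH:4]`

`COC(=O)c1ccc([CH2:7][CH2:8][S@:1](C)=[O:4])cc1>>COC(=O)c1ccc([CH:7]=[CH2:8])cc1.C[S:1][OH:4]`

The two reactions shown share their class: either one, taken from left to right as drawn, is a sulfoxide syn elimination.

Apart from the configuration at S1, which does not affect the energies, one thing separates the two drawings: the group on C7, which is 2-methoxyphenyl in the 2-methoxyphenyl member and 4-(methoxycarbonyl)phenyl in the 4-(methoxycarbonyl)phenyl member. The left-hand side of each reaction holds one molecule, the sulfoxide. Its ring carries a two-carbon chain, with C7 bonded to the ring and C8 bonded to S1, and S1 bears a methyl group and O4. The right-hand side holds two molecules. One is an alkene, with the ring on C7 and a methylene end at C8. The other is the same small molecule in both members: S1 bonded to a methyl group and to O4, with the former H7 on O4.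

The bond changes are the same in both members. H7-O4 forms. H7-C7 breaks, and C8-S1 breaks. C7-C8 rises to a double bond, and S1-O4 drops to a single bond.

The changed group sits directly on C7 on both sides, and C7 is one of the atoms whose bonds change. Within that group, the 2-methoxyphenyl member has its methoxy group on the ring carbon next to the one bonded to C7. The 4-(methoxycarbonyl)phenyl member has its ester group on the ring carbon opposite that one.

A difference of 1.0 kcal/mol or less is too close to call; above that, the lower reaction energy is the more negative or less positive one; one definition serves both members: right-hand side less left-hand side, taken between the separate, relaxed molecules of the two sides; reactants and products keep the structures optimised at B3LYP-D3(BJ)/def2-SVP, at whichever level their energy is computed; the reaction energies compared are electronic ones, for the gas phase.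

At M06-2X/def2-TZVP, 17.7 kcal/mol is computed as the reaction energy of the 2-methoxyphenyl member, 16.1 kcal/mol as that of the 4-(methoxycarbonyl)phenyl member; the two differ by 1.6 kcal/mol, with the 4-(methoxycarbonyl)phenyl member the lower.

Taken at ωB97M-V/def2-TZVP, the reaction energy is 20.0 kcal/mol in the 2-methoxyphenyl member's case and 18.3 kcal/mol in the 4-(methoxycarbonyl)phenyl member's; the difference comes to 1.7 kcal/mol, and the lower value belongs to the 4-(methoxycarbonyl)phenyl member.

Subtracting the 2-methoxyphenyl member's reaction energy from the 4-(methoxycarbonyl)phenyl member's gives the energy of a formal exchange: the 4-(methoxycarbonyl)phenyl member's reaction forwards, the 2-methoxyphenyl member's backwards.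

The 2-methoxyphenyl member's reaction energy shifts by +2.3 kcal/mol between M06-2X/def2-TZVP and ωB97M-V/def2-TZVP; the 4-(methoxycarbonyl)phenyl member's shifts by +2.2 kcal/mol; that takes the difference from -1.6 kcal/mol to -1.7 kcal/mol: a change of 0.1 kcal/mol.

The count for this class covers 79 pairs built from 74 reactions: the median shift of a reaction energy is 1.9 kcal/mol in size, the median change of a difference 0.2 kcal/mol; eight in ten differences change by 0.5 kcal/mol or less; a lower member is named at M06-2X/def2-TZVP in 51 pairs; at ωB97M-V/def2-TZVP that member stays lower in 48, gives way in none, and the call is too close in 3; this pair was itself counted for the class.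

Looking ahead to the next pair of this class, no correction is applied: the difference at M06-2X/def2-TZVP is taken over at ωB97M-V/def2-TZVP, and eight times out of ten that misses by 0.5 kcal/mol or less; of the 51 ranked pairs the ranking survives in 48; for a single reaction energy the median shift is 1.9 kcal/mol: at least twice a difference's 0.2 kcal/mol; the counts compare one setting with the other and give no verdict on either level.

Carried over unchanged, this pair's difference would be off by 0.1 kcal/mol, within the 0.5 kcal/mol allowed; and the 4-(methoxycarbonyl)phenyl member keeps the lower reaction energy from M06-2X/def2-TZVP to ωB97M-V/def2-TZVP.

How often such an estimate holds was counted on some computed cases of the class; for further cases it may hold less often.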